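Start with the drawing, and look at the groups on the reacting atoms: `c1c[c:9]([N:6]=[N+:4]=[N-:2])[n:8]cn1>>c1c[c:9]2[n:6][n:4][n:2][n:8]2cn1`. The step drawn here, read from left to right, is an azide-tetrazole ring closure.

What sits on C9? An azide group, a chain of three nitrogens joined through N6, with N4 in the middle carrying a formal plus charge and N2 at the end carrying a formal minus charge. And what stands next to C9? N8, a ring nitrogen bearing no hydrogen, bonded to C9 and to a ring carbon with one hydrogen. Your reactant is a six-membered ring of four carbons and two nitrogens, with the azide group as its one substituent. Your product has two rings sharing one bond: that six-membered ring and a new five-membered ring. The shared bond is C9-N8, and the new ring runs C9, N6, N4, N2, N8. Which bond is new? N8-N2 forms. Which bond is gone? None is drawn as broken. The product as drawn carries no formal charges.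

Only the level of the energy changes: the geometries are those of B3LYP-D3(BJ)/def2-SVP; the comparison is of electronic energies in the gas phase; reaction energies are differences between the reactant and the product, each at its lowest located minimum. For this step the calculation gives a reaction energy of 4.0 kcal/mol at B3LYP-D3(BJ)/def2-SVP and of -1.1 kcal/mol at ωB97M-V/def2-TZVP; the shift is -5.1 kcal/mol; the reaction energy's sign turns between the two levels. Over 401 counted steps of this class, the median shift is -5.7 kcal/mol and eight of ten fall between -6.2 kcal/mol and -5.1 kcal/mol; this step is among those counted and lies at the upper end of that span. For a further step in this class, take 5.7 kcal/mol off its reaction energy at B3LYP-D3(BJ)/def2-SVP to estimate the one at ωB97M-V/def2-TZVP, with a margin of 0.6 kcal/mol (how far the span above reaches from its median); what the margin covers is the shift's spread among the counted steps, not the error of either level. For this step the rule yields 4.0 kcal/mol less 5.7 kcal/mol, that is -1.7 kcal/mol; the calculation at ωB97M-V/def2-TZVP has -1.1 kcal/mol; 0.6 kcal/mol apart, inside the margin.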